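Start with the bonds that have to change: in `Fc1c(F)c(F)c([C:1]#[C:9][CH2:7][O:6][CH:8]=[CH2:3])c(F)c1F>>Fc1c(F)c(F)c([C:1]([CH2:3][CH:8]=[O:6])=[C:9]=[CH2:7])c(F)c1F`, C3-C1 forms and O6-C7 breaks. As drawn, from left to right, this step is a propargyl Claisen-type [3,3]-sigmatropic rearrangement to an allene. Now walk along the reactant. C1 carries the fluorinated ring and is joined to C9, and from there the chain runs through C7, O6 and C8 to the methylene end C3. The new bond joins the two ends of that chain, and at the transition state the reacting atoms form a ring of six atoms. What else has to give way? C3-C8 drops to a single bond, C9-C1 drops to a double bond, C8-O6 rises to a double bond, and C7-C9 rises to a double bond.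

So how high is the pass between these two structures? And when you quote "the barrier", which number do you mean? We need a convention. We take the setting, unless another is named: electronic energy, ωB97M-V/def2-TZVP//B3LYP-D3(BJ)/def2-SVP, the gas phase, with a barrier measured from the reactant at its lowest located minimum. With that convention, the step has a barrier of 33.4 kcal/mol above the reactant at its lowest located minimum, in electronic energy at ωB97M-V/def2-TZVP//B3LYP-D3(BJ)/def2-SVP in the gas phase.

Keep the saddle point and the minima, and change the kind of energy. Bring in vibration at its lowest level, and you read a barrier of 31.5 kcal/mol above the reactant at its lowest located minimum, in electronic energy with zero-point energy at ωB97M-V/def2-TZVP//B3LYP-D3(BJ)/def2-SVP in the gas phase. What comes next? The enthalpy of activation is the difference in enthalpy between the transition state and the reactant, the heat taken up on the way to the saddle point at constant pressure. The calculation has a barrier of 31.1 kcal/mol above the reactant at its lowest located minimum, in enthalpy at ωB97M-V/def2-TZVP//B3LYP-D3(BJ)/def2-SVP in the gas phase. Two of these moves can also be read on the functional and basis of the geometries: at B3LYP-D3(BJ)/def2-SVP in the gas phase, electronic energy with zero-point energy in place of electronic energy lowers the barrier, counted from the reactant at its lowest located minimum, by 1.9 kcal/mol, and at B3LYP-D3(BJ)/def2-SVP in the gas phase, enthalpy in place of electronic energy lowers the barrier, counted from the reactant at its lowest located minimum, by 2.3 kcal/mol.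

And free energy? The harmonic treatment yields a barrier of 33.5 kcal/mol above the reactant at its lowest located minimum, in free energy (harmonic, 1 atm) at ωB97M-V/def2-TZVP//B3LYP-D3(BJ)/def2-SVP in the gas phase. Switch the standard state, and you have a barrier of 33.5 kcal/mol above the reactant at its lowest located minimum, in free energy (harmonic, 1 M) at ωB97M-V/def2-TZVP//B3LYP-D3(BJ)/def2-SVP in the gas phase. Now treat the low modes differently: the step shows a barrier of 32.6 kcal/mol above the reactant at its lowest located minimum, in free energy (low modes after Grimme, 1 atm) at ωB97M-V/def2-TZVP//B3LYP-D3(BJ)/def2-SVP in the gas phase. With the other standard state, it shows a barrier of 32.6 kcal/mol above the reactant at its lowest located minimum, in free energy (low modes after Grimme, 1 M) at ωB97M-V/def2-TZVP//B3LYP-D3(BJ)/def2-SVP in the gas phase.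

What if you keep the structures and change the method? On the geometries optimised at B3LYP-D3(BJ)/def2-SVP, the saddle point's and those of the minima on both sides, the barrier in electronic energy above the reactant at its lowest located minimum in the gas phase comes to 28.9 kcal/mol at B3LYP-D3(BJ)/def2-SVP, 30.2 kcal/mol at B3LYP/6-31G(d), 27.9 kcal/mol at B3LYP-D3(BJ)/def2-TZVP, 30.0 kcal/mol at PBE0-D3(BJ)/def2-TZVP and 33.4 kcal/mol at ωB97M-V/def2-TZVP. Take the shifts one at a time. Start with the smallest basis: in electronic energy in the gas phase, the change from B3LYP-D3(BJ)/def2-SVP to B3LYP/6-31G(d)//B3LYP-D3(BJ)/def2-SVP raises the barrier, counted from the reactant at its lowest located minimum, by 1.3 kcal/mol (this shift includes the effect of dropping the dispersion correction). Next, enlarge the basis: in electronic energy in the gas phase, the change from B3LYP-D3(BJ)/def2-SVP to B3LYP-D3(BJ)/def2-TZVP//B3LYP-D3(BJ)/def2-SVP moves the barrier, counted from the reactant at its lowest located minimum, by 1.0 kcal/mol: the two values count as about the same. Then change the functional as well: in electronic energy in the gas phase, the change from B3LYP-D3(BJ)/def2-SVP to PBE0-D3(BJ)/def2-TZVP//B3LYP-D3(BJ)/def2-SVP raises the barrier, counted from the reactant at its lowest located minimum, by 1.1 kcal/mol.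

Does a continuum around the molecule move anything? For the polar medium, going from the gas phase to a conductor-like polarizable continuum model of acetonitrile at B3LYP-D3(BJ)/def2-SVP, in electronic energy, moves the barrier, counted from the reactant at its lowest located minimum, by 0.0 kcal/mol: the two values count as about the same. With the second model, going from the gas phase to the SMD (solvation model based on density) continuum model of acetonitrile at B3LYP-D3(BJ)/def2-SVP, in electronic energy, moves the barrier, counted from the reactant at its lowest located minimum, by 0.1 kcal/mol: the two values count as about the same. Turn to the other medium, and going from the gas phase to a conductor-like polarizable continuum model of toluene at B3LYP-D3(BJ)/def2-SVP, in electronic energy, moves the barrier, counted from the reactant at its lowest located minimum, by 0.0 kcal/mol: the two values count as about the same. With its second model, going from the gas phase to the SMD (solvation model based on density) continuum model of toluene at B3LYP-D3(BJ)/def2-SVP, in electronic energy, moves the barrier, counted from the reactant at its lowest located minimum, by 0.0 kcal/mol: the two values count as about the same.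

And where does the step lead? The path ends with a -20.1 kcal/mol reaction energy between the minima at the two ends of the path, in electronic energy at ωB97M-V/def2-TZVP//B3LYP-D3(BJ)/def2-SVP in the gas phase. The geometry's method has a -20.6 kcal/mol reaction energy between the minima at the two ends of the path, in electronic energy at B3LYP-D3(BJ)/def2-SVP in the gas phase.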